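The pair for today: `CS[C:6](=[S:9])[O:7][CH2:5][CH2:8]N(C)C(C)=O>>CS[C:6]([SH:9])=[O:7].CC(=O)N(C)[CH:8]=[CH2:5]` and `CS[C:6](=[S:9])[O:7][CH2:5][CH2:8]CC#N>>CS[C:6]([SH:9])=[O:7].N#CC[CH:8]=[CH2:5]`. The pair shown is made of two reactions of a single class: from left to right as drawn, a Chugaev elimination each time.

Same in both members: the named atoms and the bonds that change between them. The left-hand side is one molecule, a xanthate. C6 carries a methylthio group, a double bond to S9 and a single bond to O7; O7 is joined to C5, a methylene carbon, and C5 to C8, which carries H8. The right-hand side is two molecules. One, identical for both members, holds C6 with its methylthio group, S9, O7 and H8. The other is an alkene built on C5 and C8. New on the right: H8-S9 forms. Gone from the left: H8-C8 breaks, and C5-O7 breaks. C8-C5 rises to a double bond, O7-C6 rises to a double bond, and C6-S9 drops to a single bond. The one change of group is on C8. The acetyl(methyl)amino member has a nitrogen there, bearing a methyl and an acetyl group; the cyanomethyl member has a methylene carbon bearing a cyano group. On the left, the group stands directly on C8, an atom whose bonds change, next to C5. On the right, it stands on C8 at one end of the alkene, and the other product holds none of it.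

One definition serves both members: right-hand side less left-hand side, taken between the separate, relaxed molecules of the two sides; two reaction energies within 1.0 kcal/mol of each other are too close to call; otherwise the more negative one is named as the lower; what is compared throughout is the electronic reaction energy at B3LYP-D3(BJ)/def2-SVP; structures are not part of the comparison: reactants and products are the gas-phase ones in both media. In the gas phase the acetyl(methyl)amino member shows a reaction energy of 10.3 kcal/mol, the cyanomethyl member one of 16.0 kcal/mol: the acetyl(methyl)amino member is lower in reaction energy by 5.7 kcal/mol. In a conductor-like polarizable continuum model of toluene, 9.8 kcal/mol is computed as the reaction energy of the acetyl(methyl)amino member, 15.6 kcal/mol as that of the cyanomethyl member; the difference comes to 5.8 kcal/mol, and the lower value belongs to the acetyl(methyl)amino member. Subtracting the acetyl(methyl)amino member's reaction energy from the cyanomethyl member's gives the energy of a formal exchange: the cyanomethyl member's reaction forwards, the acetyl(methyl)amino member's backwards. The acetyl(methyl)amino member's reaction energy shifts by -0.5 kcal/mol between the gas phase and the conductor-like model of toluene; the cyanomethyl member's shifts by -0.4 kcal/mol; the difference was +5.7 kcal/mol and becomes +5.8 kcal/mol: a change of 0.1 kcal/mol. From 92 reactions of this class 75 pairs were formed and counted: signs aside, the median is 0.6 kcal/mol for a reaction energy's shift and 0.2 kcal/mol for a difference's change, and 0.5 kcal/mol bounds the change in eight pairs out of ten; for the 61 pairs that can be ranked in the gas phase, the ranking in the conductor-like model of toluene is the same in 60, reversed in none and too close to call in 1; that count includes this pair. Looking ahead to the next pair of this class, take the difference as it stands in the gas phase and use that value in the conductor-like model of toluene: eight pairs out of ten stay within 0.5 kcal/mol; the lower member stays the lower in 60 of 61 pairs that can be ranked; single reaction energies are shifted at least twice as much, 0.6 kcal/mol against 0.2 kcal/mol in the median; the 0.5 kcal/mol reflects how the differences scatter, not how accurate the continuum model is. Carried over unchanged, this pair's difference would be off by 0.1 kcal/mol, within the 0.5 kcal/mol allowed; in the gas phase as in the conductor-like model of toluene, the lower reaction energy belongs to the acetyl(methyl)amino member.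

How often such an estimate holds was counted on some computed cases of the class; for further cases it may hold less often.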